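`CC1([S@H+:7][SiH2-:1])CC1`

The bonds to watch are Si1-H7 and S7-H7, in the reaction `CC1([S@H+:7][SiH2-:1])CC1>>CC1([S:7][SiH3:1])CC1`. Si1-H7 forms and S7-H7 breaks. H7 passes from S7 to Si1, and those two atoms are joined to each other in both drawings.

As drawn, from left to right, this step is a shift of a hydrogen from sulfur to silicon in the Lewis adduct of a silylene with a single thiol molecule, the second half of the insertion into the S-H bond, computed in the gas phase.

What stands around the reacting atoms? The carbon skeleton is a three-membered ring with a methyl group on it. The ring carbon that bears the methyl group also bears S7. Si1 carries two hydrogens as drawn on the left and three on the right, while S7 carries one on the left and none on the right. The left side has a formal plus charge on S7 and a formal minus charge on Si1. The right side has no formal charges.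

How long are the two bonds on the way across? The hydrogen starts out with S7-H7 measuring 1.36 Å at the reactant end of the path. The optimised saddle point has Si1-H7 at 1.63 Å and S7-H7 at 1.65 Å at the transition state. The path finishes with Si1-H7 measuring 1.49 Å at the product end of the path.

How far has each bond come at that point? By bond order is meant the Wiberg bond order in the IAO basis, by charge the IAO charge, at B3LYP-D3(BJ)/def2-SVP. The saddle point has Si1-H7 with a bond order of 0.56 at the transition state and S7-H7 with a bond order of 0.41. In the calculation, Si1-H7 has made 61% of its change in bond order, and S7-H7 has made 60% of its change in bond order. At the transition state, Si1-H7 and S7-H7 are about equally far along.

Where between reactant and product does the saddle point lie, and does the path break into stages? This is a late transition state, and along the path the bonds change in one stage.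

What happens to the bond that joins the two heavy atoms, drawn single on both sides? The computed structure has Si1-S7 with a bond order of 0.77 at the transition state.

Where does the charge go, given the formal plus and minus of the drawing? The starting structure has a charge of 0.23 e on S7 at the reactant end of the path and a charge of -0.07 e on Si1. The saddle point has a charge of -0.03 e on S7 at the transition state and a charge of 0.18 e on Si1. And what does the travelling hydrogen carry? It starts with a charge of 0.09 e on H7 at the reactant end of the path, then has a charge of 0.05 e on H7 at the transition state.

How high is the climb, and where does the step end? Unless the sentence names something else, read every energy as electronic energy with zero-point energy at ωB97X-D/def2-SVP on geometries from B3LYP-D3(BJ)/def2-SVP in the gas phase and every barrier as measured from the reactant at its lowest located minimum. The climb to the saddle point comes out as a 15.6 kcal/mol barrier at ωB97X-D/def2-SVP//B3LYP-D3(BJ)/def2-SVP in the gas phase, in electronic energy with zero-point energy, above the reactant at its lowest located minimum. For the whole step, the calculation arrives at a reaction energy of -45.3 kcal/mol at ωB97X-D/def2-SVP//B3LYP-D3(BJ)/def2-SVP in the gas phase, in electronic energy with zero-point energy, between the reactant and the product, each at its lowest located minimum.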